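`CC(C)[C:9](=[O:10])[CH:1]=[C:2]=[O:7].C[C:3]#[CH:5]>>CC(C)[c:9]1[o:10][c:3](C)[cH:5][c:2](=[O:7])[cH:1]1`

`CC(C)[C:9](=[O:10])[CH:1]=[C:2]=[O:7].CO[C:3]#[CH:5]>>CO[c:3]1[o:10][c:9](C(C)C)[cH:1][c:2](=[O:7])[cH:5]1`

Each of the two reactions drawn here, read from left to right, is a [4+2] cycloaddition of an alpha-oxoketene with an alkyne to a 4H-pyran-4-one.

The alpha-oxoketene is the same molecule in the methyl member and in the methoxy member: an isopropyl group stands on C9, O10 is the ketone oxygen on C9, and C9 is joined to C1, which carries one hydrogen and belongs to the ketene unit of C1, C2 and O7. The partner in each reaction is a terminal alkyne, with C3 triply bonded to C5 and a hydrogen on C5. In both reactions, O10-C3 forms between the ketone oxygen and the substituted alkyne carbon, and C2-C5 forms between the central ketene carbon and the terminal alkyne carbon. No bond is drawn as breaking. O10-C9 drops to a single bond, C1-C2 drops to a single bond, and C9-C1 rises to a double bond. C3-C5, drawn triple in the alkyne, is drawn double in the product. The one group that is changed stands on C3: a methyl group in the methyl member, a methoxy group, joined through its oxygen, in the methoxy member. It sits directly on an atom that gains a bond and next to C5. Each product is a six-membered ring of O10, C3, C5, C2, C1 and C9, with O7 as the carbonyl oxygen on C2.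

All barriers here are electronic energies in the gas phase; a gap is called only where it is larger than 1.0 kcal/mol; both levels are asked on one set of geometries, optimised at B3LYP-D3(BJ)/def2-SVP; for either member a barrier is the height above the separated molecules.

The barriers at B3LYP-D3(BJ)/def2-SVP are 13.1 kcal/mol for the methyl member and 4.0 kcal/mol for the methoxy member; the methoxy member's is the lower by 9.1 kcal/mol.

The methyl member comes to a barrier of 17.0 kcal/mol at B3LYP-D3(BJ)/def2-TZVP, the methoxy member to one of 7.6 kcal/mol; the gap is 9.4 kcal/mol, and the lower barrier is the methoxy member's.

Between B3LYP-D3(BJ)/def2-SVP and B3LYP-D3(BJ)/def2-TZVP the two barriers move by +3.9 kcal/mol (the methyl member) and +3.6 kcal/mol (the methoxy member); the gap between the two, counted as the methoxy member's barrier less the methyl member's, changes from -9.1 kcal/mol to -9.4 kcal/mol, by 0.3 kcal/mol.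

Across 299 counted pairs of 216 reactions in this class, the sizes of the moves have these medians: 3.6 kcal/mol for a barrier, 0.3 kcal/mol for a gap; for eight of ten gaps the move is 0.6 kcal/mol or less; the order that is called at B3LYP-D3(BJ)/def2-SVP, in 196 pairs, stands at B3LYP-D3(BJ)/def2-TZVP in 179, is turned round in none and is too close to call in 17; the count holds this pair too.

Should a further pair of this class come up, what the gap is at B3LYP-D3(BJ)/def2-SVP serves as the estimate at B3LYP-D3(BJ)/def2-TZVP, and 0.6 kcal/mol is what eight of ten keep within; against a gap's 0.3 kcal/mol, a barrier's own median move is 3.6 kcal/mol: twice as much or more; none of these numbers says how accurate either level is.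

Here the gap moves by 0.3 kcal/mol and so lies within the 0.6 kcal/mol that eight of ten keep; the methoxy member has the lower barrier at B3LYP-D3(BJ)/def2-SVP and at B3LYP-D3(BJ)/def2-TZVP alike: the order holds.

How often such an estimate holds was counted on some computed cases of the class; for further cases it may hold less often.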